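`[H]/[O+:5]=[C-:3]\[C:9](N)(C=C)[C:6]#C`

The forecaster thought at once of a carbene at C3 next to a quaternary carbon, with one group ready to shift across. I set the structures down for myself. The reactant is `[H]/[O+:5]=[C-:3]\[C:9](N)(C=C)[C:6]#C`. C3 carries the oxygen O5. Its neighbour C9 carries an amino group, a vinyl group and an ethynyl group, and C6 is the inner carbon of that ethynyl group. The product is `C#[C:6]/[C:3]([OH:5])=[C:9](\N)C=C`. I read the changes off the drawings. C3-C6 forms. C9-C6 breaks. The reacting atoms C3, C9 and C6 make a ring of three atoms at the saddle point.

Now the reasoning from the structures alone. The forecaster reasoned that turning a carbene carbon into one end of a carbon-carbon double bond should release a lot of energy. It reasoned that the transition state should therefore come before the midpoint of the path. For the barrier, the forecaster argued that the amino group on C9 would support the positive character growing at the carbon that the ethynyl group leaves. It thought that an ethynyl group should migrate readily, since its pi system could bridge both carbons. Against this, the forecaster judged that the hydroxy group would already fill the empty orbital at C3 and would make the shift harder. The forecaster concluded that the barrier would lie between those of an easy shift and a hard one. For the geometry, it reasoned that the bond to C9 should be stretched only somewhat at such a transition state. The forecaster pictured the new bond to C3 as still long, with C6 expected to lean toward C9.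

I go to the optimised saddle point. I start with the new bond. The calculation finds a C3-C6 distance of 1.70 Å at the transition state. The forecast of 2.05 Å for C3-C6 came out 0.35 Å too long. Next the bond that must go. It starts from a C9-C6 distance of 1.47 Å at the reactant end of the path, and at the saddle point the geometry has a C9-C6 distance of 1.59 Å at the transition state. On this length, the forecast of 1.75 Å for C9-C6 came out 0.16 Å too long.

How far along are the two bonds? I need a convention for that: bond orders are Wiberg bond orders in the IAO basis and charges are IAO charges, at B3LYP-D3(BJ)/def2-SVP. C3-C6 has made 50% of its change in bond order at the transition state, and C9-C6 has made 28% of its change in bond order. On average the two forming and breaking bonds stand at 39% of their change in bond order. As to where the saddle point sits on the path, the blind forecast that the transition state would be early holds: the transition state is early.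

The motion across the saddle point comes next. The structure has a single imaginary frequency of 524i cm-1. C3-C6 makes up 82% of the stretching of the two forming and breaking bonds in the imaginary mode.

What remains is the height. A word on the energies: unless something else is named, an energy here is an electronic energy at ωB97M-V/def2-TZVP on geometries from B3LYP-D3(BJ)/def2-SVP in the gas phase, and a barrier is counted from the minimum at the reactant end of the path. The climb comes out as a barrier of 21.2 kcal/mol in electronic energy above the minimum at the reactant end of the path at ωB97M-V/def2-TZVP//B3LYP-D3(BJ)/def2-SVP in the gas phase. The blind forecast of 15.0 kcal/mol for the barrier in electronic energy above the minimum at the reactant end of the path at ωB97M-V/def2-TZVP//B3LYP-D3(BJ)/def2-SVP in the gas phase came out 6.2 kcal/mol too low.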